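`C[N:6]=[N+:4]=[N-:5].CC(C)C[C:1]#[CH:9]`

Two new bonds have to be made in this reaction, N6-C1 and N5-C9, and as drawn none has to be broken outright: `C[N:6]=[N+:4]=[N-:5].CC(C)C[C:1]#[CH:9]>>CC(C)C[c:1]1[n:6](C)[n:4][n:5][cH:9]1`.

The step drawn here, read from left to right, is a 1,3-dipolar cycloaddition of an azide to an alkyne.

Take the left-hand side with me. In `C[N:6]=[N+:4]=[N-:5]` you have a chain of three nitrogens: N6 carries the methyl group, N4 in the middle carries the formal positive charge, and N5, the terminal atom, carries the formal negative charge. In `CC(C)C[C:1]#[CH:9]` the triple bond joins C1 and C9. C9 carries a hydrogen, and C1 carries a methylene group that leads on to a branched carbon with two methyl groups.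

Now the right-hand side, `CC(C)C[c:1]1[n:6](C)[n:4][n:5][cH:9]1`. Here you find a five-membered ring. Walk round it and you meet C1, N6, N4, N5 and C9, and then you are back at C1. N6 keeps its methyl group and is now bonded to C1, which keeps its side chain. N5 is now bonded to C9, which keeps its hydrogen. N4 and N5 carry no group on the right. N6-N4, N4-N5 and C1-C9 stand on both sides of the arrow, drawn as ring bonds on the right.

Now we walk the path, and you need two conventions for that. In what follows, energies are given in electronic energy at B3LYP-D3(BJ)/def2-SVP in the gas phase and a barrier is counted from the complex of the two partners, unless something else is named. Also, bond orders are Wiberg bond orders in the IAO basis and charges are IAO charges.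

Keep your eye on the pair N6 and C1, and on the pair N5 and C9. At 2% of the stretch of the path in which the bonds change, the electronic energy at B3LYP-D3(BJ)/def2-SVP in the gas phase is 13.8 kcal/mol above the complex of the two partners, with N6-C1 at 2.47 Å (bond order 0.07), N5-C9 at 2.50 Å (0.07).

Where does the transition state lie? The transition state is reached at 30% of the stretch of the path in which the bonds change. There the reacting atoms form a ring of five atoms.

How high is it? The climb comes out as a 20.1 kcal/mol barrier above the complex of the two partners, in electronic energy at B3LYP-D3(BJ)/def2-SVP in the gas phase. Beside it stands a 24.2 kcal/mol barrier above the complex of the two partners, in electronic energy at ωB97M-V/def2-TZVP//B3LYP-D3(BJ)/def2-SVP in the gas phase.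

How far have the two forming bonds come by then? The two forming bonds have made 22% of their change in bond order at the transition state, on average: by that measure (under 40% early, over 60% late) it is early; where it lies on the way, in per cent of the stretch, is another measure. The path runs in one stage.

Now move on along the path. Look again at N6-C1 and N5-C9. At 75% of the stretch of the path in which the bonds change, the electronic energy at B3LYP-D3(BJ)/def2-SVP in the gas phase is 19.2 kcal/mol below the complex of the two partners, with N6-C1 at 1.77 Å (bond order 0.86), N5-C9 at 1.57 Å (1.04).

At 75% of that stretch the path is not yet at its end: the energy there lies 49.5 kcal/mol above the minimum at the product end of the path. The calculation gives a reaction energy that comes to -68.7 kcal/mol between the minima at the two ends of the path, in electronic energy at B3LYP-D3(BJ)/def2-SVP in the gas phase.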